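Let us start with what stands on the board: `N#Cc1cccc([N:3]=[N+:6]=[N-:5])c1.C[C:9](C=O)=[CH2:1]>>C[C@@:9]1(C=O)[N:3](c2cccc(C#N)c2)[N:6]=[N:5][CH2:1]1`. On the alkene, C9 carries a methyl group and a formyl group, and C1 is a bare methylene end. On the azide, N3 carries the aryl ring, whose cyano group sits meta to it, and N5 is the terminal nitrogen. Two new bonds, N3-C9 and N5-C1, close a five-membered ring.

As drawn, from left to right, this step is a 1,3-dipolar cycloaddition of an azide to an alkene.

What should we look for before any energy goes up? The forecaster reasoned that the formyl group would make the alkene a good acceptor. It expected the azide's occupied orbital to donate into that alkene. The cyano group should slightly reduce the azide's nucleophilic character. The forecaster thought that a fully substituted C9 would raise the barrier somewhat. It reasoned as well that the conjugated formyl group would resist the rehybridization of C9. For the whole step, the forecaster pictured one pi bond of the alkene and one of the azide turning into two new single bonds. It expected the loss of the azide's stabilization and of the conjugation at the formyl group to cost something. It judged that the new fully substituted centre would temper the gain somewhat.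

Now for the calculation. For everything that comes next, unless something else is named, an energy here is an electronic energy at ωB97M-V/def2-TZVP on geometries from B3LYP-D3(BJ)/def2-SVP in the gas phase and a barrier is counted from the separated molecules. The optimised saddle point has the formyl group s-trans to the reacting C1-C9 double bond, with the reacting atoms in a ring of five atoms. For this saddle point we write a barrier that comes to 17.5 kcal/mol above the separated molecules, in electronic energy at ωB97M-V/def2-TZVP//B3LYP-D3(BJ)/def2-SVP in the gas phase. The blind forecast of 18.5 kcal/mol for the barrier in electronic energy above the separated molecules at ωB97M-V/def2-TZVP//B3LYP-D3(BJ)/def2-SVP in the gas phase was 1.0 kcal/mol too high, which counts as a hit.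

Let us go through the kinds of energy. Zero-point energy enters, and the board now carries a barrier that comes to 18.4 kcal/mol above the separated molecules, in electronic energy with zero-point energy at ωB97M-V/def2-TZVP//B3LYP-D3(BJ)/def2-SVP in the gas phase. The next quantity is the heat taken up at constant pressure in climbing to the saddle point. For that quantity we write a barrier that comes to 18.0 kcal/mol above the separated molecules, in enthalpy at ωB97M-V/def2-TZVP//B3LYP-D3(BJ)/def2-SVP in the gas phase. Free energy is the next kind, and there we find a barrier that comes to 31.2 kcal/mol above the separated molecules, in free energy (harmonic, 1 atm) at ωB97M-V/def2-TZVP//B3LYP-D3(BJ)/def2-SVP in the gas phase. The low modes are the next question, and the calculation offers a barrier that comes to 32.1 kcal/mol above the separated molecules, in free energy (low modes after Grimme, 1 atm) at ωB97M-V/def2-TZVP//B3LYP-D3(BJ)/def2-SVP in the gas phase. A change of standard state brings us to a barrier that comes to 29.3 kcal/mol above the separated molecules, in free energy (harmonic, 1 M) at ωB97M-V/def2-TZVP//B3LYP-D3(BJ)/def2-SVP in the gas phase. The same change with the low modes treated as before leaves a barrier that comes to 30.2 kcal/mol above the separated molecules, in free energy (low modes after Grimme, 1 M) at ωB97M-V/def2-TZVP//B3LYP-D3(BJ)/def2-SVP in the gas phase.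

Every count up to here starts at the separated molecules. There is a second place to start, and from it we read a barrier that comes to 23.9 kcal/mol above the complex of the two partners, in electronic energy at ωB97M-V/def2-TZVP//B3LYP-D3(BJ)/def2-SVP in the gas phase. The free energy from that place stands as a barrier that comes to 26.4 kcal/mol above the complex of the two partners, in free energy (harmonic, 1 atm) at ωB97M-V/def2-TZVP//B3LYP-D3(BJ)/def2-SVP in the gas phase. For the distance between the two zeros, counted from the complex of the two partners the barrier in electronic energy at B3LYP-D3(BJ)/def2-SVP in the gas phase is 7.9 kcal/mol higher than counted from the separated molecules. Keep basis-set superposition in mind: with a double-zeta basis, partners that sit close use each other's basis functions, so the complex and the saddle point both come out a few kcal/mol too low relative to the separated molecules.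

Where does the step lead? The path ends with a reaction energy that comes to -20.0 kcal/mol between the minima at the two ends of the path, in electronic energy at ωB97M-V/def2-TZVP//B3LYP-D3(BJ)/def2-SVP in the gas phase. We also note a reaction energy that comes to -15.1 kcal/mol between the minima at the two ends of the path, in electronic energy at B3LYP-D3(BJ)/def2-SVP in the gas phase. The last entry is a reaction energy that comes to -26.4 kcal/mol between the separate, relaxed molecules of the two sides, in electronic energy at ωB97M-V/def2-TZVP//B3LYP-D3(BJ)/def2-SVP in the gas phase. The blind forecast of -22.0 kcal/mol for the reaction energy in electronic energy between the separate, relaxed molecules of the two sides at ωB97M-V/def2-TZVP//B3LYP-D3(BJ)/def2-SVP in the gas phase was 4.4 kcal/mol too high.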